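Two methylene carbons flanking one ring oxygen are what the reaction as drawn shows at its reacting positions: `c1cc([C:2]2=[CH:7][CH2:9]O[CH2:3]2)ccn1>>c1cc(-[c:2]2[cH:7][cH:9]o[cH:3]2)ccn1.[H][H]`. As drawn, from left to right, this step is a loss of dihydrogen from a five-membered ring (a 1,4-elimination across the ring). The reactant, `[CH:7]1=[C:2](c2ccncc2)[CH2:3]O[CH2:9]1`, is a dihydrofuran bearing a pyridine ring. Its five-membered ring is made of C2, C7, C9, the oxygen and C3, closed by the bond between C3 and C2. C2 carries the pyridine ring, attached through the carbon para to the pyridine nitrogen, and is double-bonded to C7, which carries one hydrogen. C9 is bonded to C7 and to the oxygen; C3 is bonded to C2 and to the oxygen. Each of these two carbons carries two hydrogens, and one of each pair reacts: H9 on C9 and H3 on C3. The two methylene carbons have different neighbours. C3 has the oxygen and the substituted alkene carbon C2 beside it, and C9 has the oxygen and C7, a carbon bearing hydrogen. The oxygen is bonded to no hydrogen, and no atom in the drawn species has a formal charge. The bonds H3-C3 and C9-H9 break, and H3-H9 forms. C3-C2 rises to a double bond, C7-C9 rises to a double bond, and C2-C7 drops to a single bond. As drawn, the pyridine ring itself is unchanged. What is new in the product, `c1cc(-[c:2]2[cH:7][cH:9]o[cH:3]2)ccn1`, is the furan ring, with its two carbon-carbon double bonds and one hydrogen on each of C3 and C9; the second product is dihydrogen, `[H][H]`. B3LYP-D3(BJ)/def2-SVP for energies, geometries and harmonic frequencies alike, an ideal gas at 298.15 K and 1 atm; in this class one molecule passes through the saddle point, and barriers count from the reactant at its lowest located minimum. A Gibbs free energy of activation adds to the electronic barrier the changes in zero-point energy, thermal enthalpy and, times minus the temperature, entropy. 51.2 kcal/mol in electronic energy, 47.5 kcal/mol in free energy: a correction of -3.7 kcal/mol. 159 reactions of the class are counted: their median correction is -4.1 kcal/mol, and four of five run from -4.8 kcal/mol to -3.7 kcal/mol; here it lies at the upper end of that range. Taking 4.1 kcal/mol off the electronic barrier of each of these reactions gave the one in free energy to within 0.7 kcal/mol in at least four cases in five: the margin to keep. Here: 47.1 kcal/mol with the median correction, 47.5 kcal/mol by the calculation: 0.4 kcal/mol apart, inside the margin.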